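`C/[N:1]=[N+:8](\C)[N-:4]C.N#CC[C:9]#[CH:2]>>C[N:1]1[N:8](C)[N:4](C)[C:9](CC#N)=[CH:2]1`

`C/[N:1]=[N+:8](\C)[N-:4]C.FC(F)(F)[C:9]#[CH:2]>>C[N:1]1[N:8](C)[N:4](C)[C:9](C(F)(F)F)=[CH:2]1`

Taken from left to right as drawn, each of the two reactions is a 1,3-dipolar cycloaddition of an azimine to an alkyne.

The azimine on the left-hand side is the same in both members: a chain of three nitrogens, N1, N8 and N4, each carrying a methyl group, with a double bond between N1 and N8, a formal positive charge on N8 and a formal negative charge on N4. Beside it stands a terminal alkyne, with its triple bond between C2 and C9 and a hydrogen on C2. The right-hand side of each reaction is one molecule holding a ring of five atoms: N1, N8, N4, C9 and C2. N1-C2 and N4-C9 are the two new bonds. No link between two atoms is gone. N1-N8 drops to a single bond, C2-C9 is a double bond on the right-hand side, and the formal charges are gone.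

The one group that is changed stands on C9, an atom whose bonds change, on both sides of the reaction. The cyanomethyl member has a cyanomethyl group there, bonded through its methylene carbon, with the cyano group one atom further off. The trifluoromethyl member has a trifluoromethyl group there, whose carbon is bonded to C9 and carries the three fluorines.

Reaction energies are ranked with their signs, the more negative being the lower, and not ranked at 1.0 kcal/mol or less apart; either member's reaction energy is a difference between the separate, relaxed molecules of the two sides: right-hand side less left-hand side; what is compared throughout is the electronic reaction energy in the gas phase; the same structures, those optimised at B3LYP-D3(BJ)/def2-SVP, are used at both levels.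

At M06-2X/def2-TZVP the cyanomethyl member shows a reaction energy of -54.3 kcal/mol, the trifluoromethyl member one of -58.0 kcal/mol; the trifluoromethyl member's reaction energy is the lower of the two, by 3.7 kcal/mol.

At ωB97M-V/def2-TZVP the reaction energy of the cyanomethyl member is -56.7 kcal/mol and that of the trifluoromethyl member -60.1 kcal/mol; the difference comes to 3.4 kcal/mol, and the lower value belongs to the trifluoromethyl member.

The trifluoromethyl member's reaction energy less the cyanomethyl member's equals the energy of an exchange on paper, in which the trifluoromethyl member's reaction runs forwards and the cyanomethyl member's backwards.

Putting ωB97M-V/def2-TZVP in place of M06-2X/def2-TZVP shifts the cyanomethyl member's reaction energy by -2.4 kcal/mol and the trifluoromethyl member's by -2.1 kcal/mol; the difference between the two changes by 0.3 kcal/mol, from -3.7 kcal/mol to -3.4 kcal/mol.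

Within the class (590 counted pairs from 390 reactions), 0.3 kcal/mol is the median size of a difference's change, 2.8 kcal/mol that of a reaction energy's shift; in eight pairs out of ten the change is 0.7 kcal/mol or less; for the 488 pairs that can be ranked at M06-2X/def2-TZVP, the ranking at ωB97M-V/def2-TZVP is the same in 459, reversed in none and too close to call in 29; this pair is one of the pairs counted for the class.

On a further pair from this class, estimate the difference at ωB97M-V/def2-TZVP by the one at M06-2X/def2-TZVP; eight times out of ten the two lie within 0.7 kcal/mol; in 459 of the 488 ranked pairs the lower member stays the same; a difference changes by 0.3 kcal/mol in the median, a reaction energy on its own shifts by 2.8 kcal/mol: at least twice as much; the 0.7 kcal/mol reflects how the differences scatter, not how accurate either level is.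

In this pair the difference changes by 0.3 kcal/mol, within the rule's 0.7 kcal/mol; the trifluoromethyl member stays the lower member, at M06-2X/def2-TZVP and at ωB97M-V/def2-TZVP.

How often such an estimate holds was counted on some computed cases of the class; for further cases it may hold less often.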